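Notes to self on the cycloaddition of `Cl/[CH:9]=[CH:3]/[CH:8]=[CH2:1]` with `N#C/[CH:2]=[CH:6]/Cl`. Start from what sits where. In the diene, C9 carries a chlorine, C3 and C8 are plain methine carbons, and C1 is an unsubstituted methylene end. In the alkene, C2 carries the cyano group and C6 carries a chlorine. The product `N#C[C@H:2]1[CH2:1][CH:8]=[CH:3][C@H:9](Cl)[C@@H:6]1Cl` is a six-membered carbocycle, so the connectivity can be read straight off.

C1-C2 forms, joining the methylene end to the carbon with the cyano group. C9-C6 forms, joining the two chlorine-bearing carbons. Along the diene, C1-C8 drops to a single bond, C3-C9 drops to a single bond, and C8-C3 rises to a double bond. In the alkene, C2-C6 drops to a single bond. At the saddle point the reacting atoms form a ring of six atoms, and the arrangement is exo.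

The saddle point and the minima on both sides were optimised at B3LYP-D3(BJ)/def2-SVP in the gas phase. Every other level used below is a single point on those geometries. What I want to keep for later: how far does the barrier differ when the level changes, and which way does each shift go? And what happens to the reaction energy?

Convention for the energies: what follows is electronic energy at B3LYP-D3(BJ)/def2-SVP in the gas phase wherever nothing else is named, with each barrier counted from the separated molecules.

Shifts come before the absolute values. Taking the other two levels one by one, set against B3LYP-D3(BJ)/def2-SVP, M06-2X/def2-TZVP//B3LYP-D3(BJ)/def2-SVP raises the barrier, counted from the separated molecules, by 5.3 kcal/mol, both in electronic energy in the gas phase. For the remaining level, set against B3LYP-D3(BJ)/def2-SVP, ωB97X-D/def2-SVP//B3LYP-D3(BJ)/def2-SVP raises the barrier, counted from the separated molecules, by 4.9 kcal/mol, both in electronic energy in the gas phase.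

Now the barriers themselves, same order of levels. At the geometry's own level the calculation finds a barrier in electronic energy above the separated molecules at B3LYP-D3(BJ)/def2-SVP in the gas phase that comes to 14.2 kcal/mol. The next entry is a barrier in electronic energy above the separated molecules at M06-2X/def2-TZVP//B3LYP-D3(BJ)/def2-SVP in the gas phase that comes to 19.5 kcal/mol. The third is a barrier in electronic energy above the separated molecules at ωB97X-D/def2-SVP//B3LYP-D3(BJ)/def2-SVP in the gas phase that comes to 19.1 kcal/mol.

Reaction energies, kept apart from the barriers. For ring formation the computed value is a reaction energy of -44.3 kcal/mol in electronic energy between the separate, relaxed molecules of the two sides at B3LYP-D3(BJ)/def2-SVP in the gas phase. The single points then give a reaction energy of -43.9 kcal/mol in electronic energy between the separate, relaxed molecules of the two sides at M06-2X/def2-TZVP//B3LYP-D3(BJ)/def2-SVP in the gas phase. Closing the set is a reaction energy of -50.8 kcal/mol in electronic energy between the separate, relaxed molecules of the two sides at ωB97X-D/def2-SVP//B3LYP-D3(BJ)/def2-SVP in the gas phase.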